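The first thing the forecaster thought of was the chain on the ring nitrogen, with bromine at its far end. The drawn step is `c1ccc(-c2cnc3cc4c(cc3c2)[C@@H]2C[C@H]4C[N:2](CCC[CH2:4][Br:5])C2)cc1>>[Br-:5].c1ccc(-c2cnc3cc4c(cc3c2)[C@@H]2C[C@H]4C[N+:2]3(CCC[CH2:4]3)C2)cc1`. What happens here is a displacement of bromide by an amine of the same chain, which closes a ring.

What would make this closure easy? The forecaster judged C4 an open primary methylene that N2 could reach from behind. It reasoned that the tether would permit a close to collinear approach. It judged bromide a good leaving group and N2 a fairly strong nucleophile, and it expected these two to keep the climb moderate.

What would make it hard? The forecaster reasoned that a neutral molecule would have to separate charge here. It argued that the gas phase would offer only the attraction inside the ion pair, and that this would raise the barrier.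

What would the free energy add? The forecaster assumed that a closure within one molecule would lose little translational entropy. It expected only a few chain rotations to freeze, and it concluded that the free energy barrier should stand only slightly above the electronic one.

What should the transition state look like? The forecaster reasoned that costly charge separation would make it fairly late and strongly ionic. It expected Br5-C4 to be strongly stretched. It expected C4-N2 to be fairly advanced, but clearly longer than in the product.

How high is the climb in the calculation? A neural network potential named OrbMol v2 supplied both energies and geometries. Energies are gas-phase free energy (low modes after Grimme, 298 K, 1 atm), counted from the path's first minimum. For the ring closure as a whole, the calculation gives a reaction energy of 7.2 kcal/mol between the path's two minima, the products lying together as an ion pair. The climb comes out as a 27.4 kcal/mol barrier. The blind forecast of 23.0 kcal/mol for the barrier lies 4.4 kcal/mol under the calculated value. One initial conformer underlies the barrier.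

How far have the two bonds changed at the transition state? GFN2-xTB supplied the Wiberg bond orders. The saddle point shows C4-N2 with a bond order of 0.38 at the transition state and Br5-C4 with a bond order of 0.50.

What of the breaking bond in ångström? The reactant has a Br5-C4 separation of 1.96 Å at the start of the path. The computed saddle point has a Br5-C4 separation of 2.57 Å at the transition state. The forecast of 2.55 Å for Br5-C4 is 0.02 Å shorter than the calculated value.

What of the forming bond? The product has C4-N2 of length 1.53 Å at the end of the path. The optimised saddle point shows C4-N2 of length 1.99 Å in the transition state. The guess of 2.08 Å for C4-N2 is 0.09 Å longer than the calculated value. The potential was fitted to ωB97M-V/def2-TZVPD. The reaction energy is uphill only because nothing solvates the ions in the gas phase: in a polar solvent such a ring closure runs downhill, to the ammonium salt.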